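A: Start with what is drawn in `C[Si](C)(C)O[C@H:8](C)/[CH:3]=[CH:4]\[CH:2]=[CH2:9]`. C8 carries H8, a methyl group and a trimethylsilyloxy group, and it is joined to C3. C3 and C4 share a cis double bond, C4 is joined to C2, and C2 ends in the methylene C9.

B: Which bonds have to change to reach `C[Si](C)(C)O/[C:8](C)=[CH:3]\[CH:4]=[CH:2]/[CH3:9]`?

A: H8-C8 breaks and H8-C9 forms. C8-C3 rises to a double bond and C3-C4 drops to a single bond. C4-C2 rises to a double bond and C2-C9 drops to a single bond. The oxygen ends up on an alkene carbon, and C9 ends up as a methyl group.

B: What would one expect for the climb, from the structures alone?

A: The forecaster reasoned that the oxygen lone pair would support C8 as it gives up its hydrogen. It thought the bond to H8 should be weaker than a plain allylic one. The forecaster argued that the cis double bond would spare any extra cost of arranging the chain. The barrier was therefore expected to lie below that of an unsubstituted pentadiene shift.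

B: And the energy of the step?

A: The forecaster expected the added alkene substituents and the oxygen on the new double bond to favour the product. It thought that weaker conjugation in the new diene would offset part of this.

B: Then fix the convention.

A: Here it is: what follows is electronic energy at ωB97M-V/def2-TZVP on geometries from B3LYP-D3(BJ)/def2-SVP in the gas phase wherever nothing else is named, with each barrier counted from the reactant at its lowest located minimum. The saddle point stands at a barrier in electronic energy above the reactant at its lowest located minimum at ωB97M-V/def2-TZVP//B3LYP-D3(BJ)/def2-SVP in the gas phase that comes to 37.8 kcal/mol.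

B: How does that sit beside the forecast?

A: The blind forecast of 32.0 kcal/mol for the barrier in electronic energy above the reactant at its lowest located minimum at ωB97M-V/def2-TZVP//B3LYP-D3(BJ)/def2-SVP in the gas phase lies 5.8 kcal/mol under the calculated value. On the two sides of the step, the blind forecast of -6.0 kcal/mol for the reaction energy in electronic energy between the separate, relaxed molecules of the two sides at ωB97M-V/def2-TZVP//B3LYP-D3(BJ)/def2-SVP in the gas phase lies 1.0 kcal/mol over the calculated value and counts as a hit.

B: Now walk through the kinds of energy.

A: With vibrations in their ground state, going from electronic energy to electronic energy with zero-point energy at B3LYP-D3(BJ)/def2-SVP in the gas phase lowers the barrier, counted from the reactant at its lowest located minimum, by 3.2 kcal/mol. Next, going from electronic energy to enthalpy at B3LYP-D3(BJ)/def2-SVP in the gas phase lowers the barrier, counted from the reactant at its lowest located minimum, by 3.8 kcal/mol. The free energy of activation is the free energy of the saddle point minus that of the reactant, thermal and entropic terms included. The calculation yields a barrier in free energy (harmonic, 1 atm) above the reactant at its lowest located minimum at ωB97M-V/def2-TZVP//B3LYP-D3(BJ)/def2-SVP in the gas phase that comes to 35.9 kcal/mol. With the other treatment of the soft vibrations one obtains a barrier in free energy (low modes after Grimme, 1 atm) above the reactant at its lowest located minimum at ωB97M-V/def2-TZVP//B3LYP-D3(BJ)/def2-SVP in the gas phase that comes to 35.5 kcal/mol. The other standard state gives a barrier in free energy (harmonic, 1 M) above the reactant at its lowest located minimum at ωB97M-V/def2-TZVP//B3LYP-D3(BJ)/def2-SVP in the gas phase that comes to 35.9 kcal/mol.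

B: And the same geometries at other levels?

A: Side by side, with the saddle point and the minima on both sides kept as optimised at B3LYP-D3(BJ)/def2-SVP, the barrier in electronic energy above the reactant at its lowest located minimum in the gas phase comes to 32.9 kcal/mol at B3LYP-D3(BJ)/def2-SVP, 35.8 kcal/mol at B3LYP-D3(BJ)/def2-TZVP, 36.7 kcal/mol at M06-2X/6-31G(d), 33.1 kcal/mol at PBE0-D3(BJ)/def2-TZVP and 37.8 kcal/mol at ωB97M-V/def2-TZVP.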